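Start at the reactant end, where every bond still stands as drawn, and take nothing on trust: `C1CC1[N+:2](=[CH2:1])[O-:4].FC(F)(F)[C:3]1=[CH:8]CCC1>>FC(F)(F)[C@:3]12CCC[C@H:8]1[CH2:1][N:2](C1CC1)[O:4]2`. As drawn, from left to right, this step is a 1,3-dipolar cycloaddition of a nitrone to an alkene. The group on the reacting carbon of the ring sits under the dipole's middle atom, and the ring that holds the reacting double bond points away from that atom.

Check the drawing atom by atom. On the left, C1 is a methylene end, joined by a double bond to N2. N2 carries the formal positive charge. It also holds O4, which carries the formal negative charge, and a three-membered carbon ring. In the other molecule, C3 and C8 share the double bond of a five-membered carbon ring. C3 bears the trifluoromethyl group and no hydrogen, while C8 bears one hydrogen.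

Now compare the two sides of the arrow. Two bonds form: C1-C8 and O4-C3. C1-N2 drops to a single bond, and C8-C3 drops to a single bond. On the right, C3 carries O4 and C8 carries C1. N2 has the same three neighbours on both sides of the arrow: C1, O4 and a carbon of the three-membered ring. The formal charges are gone from the right-hand side. That side holds a new five-membered ring with nitrogen and oxygen adjacent, and this ring shares an edge with the old carbon ring. Both C3 and C8 are drawn there with a defined configuration.

That much the drawing gives. Heights, positions and distances have to come from the calculation. For every number that comes, the level is B3LYP-D3(BJ)/def2-SVP in the gas phase, the energies are given in electronic energy and a barrier is counted from the complex of the two partners, unless something else is named. For the bonds, bond orders are Wiberg bond orders in the IAO basis.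

How far apart are C1 and C8, and O4 and C3, at a point on the climb, and at what energy? 24% into the stretch of the path in which the bonds change, the electronic energy at B3LYP-D3(BJ)/def2-SVP in the gas phase stands at 8.0 kcal/mol above the complex of the two partners; C1-C8 is 2.55 Å long (bond order 0.12), O4-C3 is 2.39 Å long (0.10).

Where does the transition state lie? The transition state is reached at 50% of the stretch of the path in which the bonds change. How high is it? The calculation gives a 12.4 kcal/mol barrier in electronic energy above the complex of the two partners at B3LYP-D3(BJ)/def2-SVP in the gas phase. Beside it stands a 15.4 kcal/mol barrier in electronic energy above the complex of the two partners at ωB97M-V/def2-TZVP//B3LYP-D3(BJ)/def2-SVP in the gas phase.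

Is a place on the path the same thing as progress in the bond orders of C1-C8 and O4-C3? The two forming bonds have made 37% of their change in bond order at the transition state, on average: by that measure (under 40% early, over 60% late) it is early; where it lies on the way, in per cent of the stretch, is another measure. Along the path the bonds change in one stage.

What do C1-C8 and O4-C3 look like beyond the transition state? 99% into the stretch of the path in which the bonds change, the electronic energy at B3LYP-D3(BJ)/def2-SVP in the gas phase stands at 17.2 kcal/mol below the complex of the two partners; C1-C8 is 1.58 Å long (bond order 0.95), O4-C3 is 1.56 Å long (0.86). The point at 99% of that stretch is not the path's end: its energy stands 7.7 kcal/mol above the minimum at the product end of the path. The step as a whole carries a -24.9 kcal/mol reaction energy in electronic energy between the minima at the two ends of the path at B3LYP-D3(BJ)/def2-SVP in the gas phase.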